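In `CO/[CH:3]=[CH:4]/[CH:5]=[CH2:6].C=CC(=O)[CH:9]=[CH2:2]>>C=CC(=O)[C@@H:9]1[CH2:6][CH:5]=[CH:4][C@@H:3](OC)[CH2:2]1`, a methoxy group sits on C3 and a carbonyl carbon is bonded to C9, while C6 and C2 are unsubstituted methylene ends. The step drawn here, read from left to right, is a Diels-Alder reaction. The molecule on the left, `[CH2:6]=[CH:5]/[CH:4]=[CH:3]/OC`, is a diene with a chain of four carbons: one double bond joins C3 and C4, the other joins C5 and C6, and a single bond links C4 to C5. The oxygen of the methoxy group is bonded directly to C3, and the double bond between C3 and C4 is drawn trans. Its partner, `C=CC(=O)[CH:9]=[CH2:2]`, is divinyl ketone, a carbonyl group flanked by two vinyl groups. One of these vinyl groups, made up of C9 and C2, reacts; the other carries no label and stays as drawn. Two bonds form. C6-C9 forms between the unsubstituted end of the diene and the carbon next to the carbonyl group, and C3-C2 forms between the methoxy-bearing end of the diene and the methylene end of the vinyl group. C6-C5 and C4-C3 each drop to a single bond, and C5-C4 rises to a double bond. C9-C2 drops to a single bond as well. At the saddle point the reacting atoms form a ring of six atoms, and the shape is exo, with the carbonyl group s-cis to the reacting C9-C2 double bond. The product, `C=CC(=O)[C@@H:9]1[CH2:6][CH:5]=[CH:4][C@@H:3](OC)[CH2:2]1`, holds a new six-membered carbon ring with its double bond between C5 and C4. In it, C3 bears the methoxy group and C9 bears the carbonyl group with its remaining vinyl group. Geometries from B3LYP-D3(BJ)/def2-SVP; on them electronic energies in the gas phase, barriers from the separated molecules. -9.7 kcal/mol: by so much this step's barrier moves from B3LYP/def2-SVP, 20.3 kcal/mol, to B3LYP-D3(BJ)/def2-SVP, 10.6 kcal/mol. Of its class 3,831 steps are computed alike: for them that move has a median of -10.5 kcal/mol, and eight of ten lie between -12.3 kcal/mol and -9.0 kcal/mol: this step lies inside that span. A next step of this class computed alike: its barrier at B3LYP/def2-SVP plus the class's median, give or take 1.8 kcal/mol, is what to expect at B3LYP-D3(BJ)/def2-SVP: it held in eight of ten or more of these steps. For this step too the sum came within the allowance: 9.8 kcal/mol, 0.8 kcal/mol from its barrier at B3LYP-D3(BJ)/def2-SVP.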